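Which end would bond to which end: that was the forecaster's first thought on seeing the structures. I write the drawing down before anything else: `N#CC[N:9]=[N+:2]=[N-:5].C[C:4](Oc1ccccc1)=[CH2:6]>>C[C@@:4]1(Oc2ccccc2)[N:9](CC#N)[N:2]=[N:5][CH2:6]1`.

The step drawn here, read from left to right, is a 1,3-dipolar cycloaddition of an azide to an alkene. Partner A is `N#CC[N:9]=[N+:2]=[N-:5]`, which bears N2, N5 and N9, and partner B is `[CH2:6]=[C:4](C)Oc1ccccc1`, which bears C4 and C6.

I read the atoms off. N9 carries the cyanomethyl group. N5 is the terminal nitrogen. N2 is bonded to both of them. C4 carries the methyl group and the phenoxy group. C6 is the methylene end. N9-C4 forms. N5-C6 forms. The product holds a ring of five atoms: C4, N9, N2, N5 and C6. That much is the drawing.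

Now I follow the forecaster. The forecaster reasoned that the phenoxy group would feed electron density into the double bond. It reasoned that C6 would then be the nucleophilic end. The forecaster thought N5 would be the electrophilic end of the azide. The forecaster argued that N5-C6 should be the charge-controlled pairing. It expected that bond to run further along at the transition state than N9-C4. The forecaster thought the methyl and phenoxy groups on C4 would slow the closure of N9-C4. It thought the cyanomethyl group on N9 would slow it as well. So a long N9-C4 distance and a shorter N5-C6 distance were expected.

How high would the climb be? The forecaster expected better orbital matching from the oxygen on the alkene to lower the barrier somewhat. It reasoned that the cyanomethyl group would make the azide slightly poorer in electrons, and that this would help with partner B. It expected the new quaternary carbon at C4 to offset part of that gain. The forecaster judged that these effects would give one figure for the barrier above the complex.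

One more question stays: what would the saddle point look like? The forecaster judged that the bond formation at N5-C6 would make the transition state central.

Now I turn to the calculation. The level is ωB97M-V/def2-TZVP//B3LYP-D3(BJ)/def2-SVP in the gas phase, the energies are given in electronic energy and a barrier is counted from the complex of the two partners, unless something else is named. I start with the frontier orbitals of the two partners. The gap from the HOMO of partner A to the LUMO of partner B at B3LYP-D3(BJ)/def2-SVP, 7.5 eV, is larger than the gap from the HOMO of partner B to the LUMO of partner A at B3LYP-D3(BJ)/def2-SVP, 4.7 eV.

Next, the climb. One set of structures, the saddle point and the minima on both sides as optimised at B3LYP-D3(BJ)/def2-SVP, gives a barrier in electronic energy above the complex of the two partners in the gas phase of 16.8 kcal/mol at B3LYP-D3(BJ)/def2-SVP, 17.6 kcal/mol at B3LYP/6-31G(d), 19.3 kcal/mol at B3LYP-D3(BJ)/def2-TZVP, 19.9 kcal/mol at M06-2X/6-31G(d) and 22.3 kcal/mol at ωB97M-V/def2-TZVP. The blind forecast of 19.0 kcal/mol for the barrier in electronic energy above the complex of the two partners at ωB97M-V/def2-TZVP//B3LYP-D3(BJ)/def2-SVP in the gas phase was 3.3 kcal/mol too low. The path ends in the ring, with a reaction energy of -27.5 kcal/mol in electronic energy between the minima at the two ends of the path at ωB97M-V/def2-TZVP//B3LYP-D3(BJ)/def2-SVP in the gas phase.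

I go to the geometry of the saddle point. The optimised structure has an N9-C4 distance of 2.34 Å at the transition state. The forecast of 2.40 Å for N9-C4 was 0.06 Å too long, which counts as a hit. The other forming bond stands at an N5-C6 distance of 2.00 Å. The forecast of 2.10 Å for N5-C6 was 0.10 Å too long, which counts as a hit. In the ring I find an N9-C4 distance of 1.46 Å at the product end of the path and an N5-C6 distance of 1.47 Å.

Now the bond orders. By bond order is meant the Wiberg bond order in the IAO basis, by charge the IAO charge, at B3LYP-D3(BJ)/def2-SVP. The saddle point has N9-C4 with a bond order of 0.21 at the transition state and N5-C6 with a bond order of 0.46. The bonds of the two old frameworks stand at N9-N2 with a bond order of 1.38, C4-C6 with a bond order of 1.42 and N2-N5 with a bond order of 2.01. How far has each new bond come? N9-C4 has covered 22% of the way to its product bond order, and N5-C6 has covered 46% of the way to its product bond order. The two forming bonds have made 34% of their change in bond order on average. The path has a single stage. The blind forecast that the transition state would be central does not hold: the saddle point is early.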